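Question: in the step `C[N:1]1C[C:5](O)=[C:6](O)[C:8]1=[O:3]>>C[N:1]1C[C@@:5]1(O)[C:6](O)=[C:8]=[O:3]`, which bonds change between which atoms, and what does its barrier say about a next step of its class? By its class are meant the steps of two public data sets, computed anew, that share its pattern of bonds formed, broken and changed in order between the same elements. The bond to be made is N1-C5, and the bond to be broken is N1-C8. Two further bonds change their drawn order: C6-C5 drops to a single bond and C8-C6 rises to a double bond. C8-O3 is drawn as a double bond on both sides of the arrow.

The reactant is a five-membered lactam. Its ring runs from N1 through a methylene carbon to C5, on to C6 and C8, and back to N1. N1 carries a methyl group and is the amide nitrogen, bonded to C8, which holds O3 as its carbonyl oxygen. C5 and C6 are the two carbons of the ring double bond, and each carries a hydroxyl group. Neither C5, C6 nor C8 has a hydrogen of its own. The methylene carbon stands between N1 and C5 on both sides of the arrow, and none of its bonds changes. Both hydroxyl groups keep their places, on C5 and C6, and no hydrogen changes its atom.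

The product holds a new three-membered ring, an aziridine, made of N1, the methylene carbon and C5. The chain on C5 is a ketene: C6 bears a hydroxyl group and a double bond to C8, and C8 bears O3 as its one other partner. C5 is now a stereocentre, bearing N1, the methylene carbon, its hydroxyl group and C6, and the product is drawn with one configuration there.

On geometries from B3LYP-D3(BJ)/def2-SVP throughout: electronic energies in the gas phase, with barriers from the minimum at the reactant end of the path. This step's barrier reads 80.5 kcal/mol at M06-2X/def2-TZVP and 79.8 kcal/mol at ωB97M-V/def2-TZVP, a move by -0.7 kcal/mol. For that change the class's median is -1.5 kcal/mol over 181 steps computed alike; eight of ten lie between -2.2 kcal/mol and -0.9 kcal/mol; this step lies over the upper end of that span. For a next step of this class computed alike: add the class's median to the barrier at M06-2X/def2-TZVP and allow for 0.7 kcal/mol: in eight of ten or more of these steps the sum lay that near the barrier at ωB97M-V/def2-TZVP. For this step the sum is 79.0 kcal/mol and the barrier at ωB97M-V/def2-TZVP 79.8 kcal/mol: 0.8 kcal/mol apart, outside the allowance; with nothing added the two barriers lie 0.7 kcal/mol apart; this step is one of the 181 steps counted.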